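I start with the drawing. The hydrogen member pairs the ylide `C[N+:6](=[CH2:4])[CH2-:5]` with the alkyne `C[C:8]#[C:7]CC#N`. N6 stands between the two methylene ends, C4 and C5, and carries a methyl group. The alkyne has a methyl group on C8 and a cyanomethyl chain on C7. The acetyl member keeps that alkyne and starts from `C/[N+:6]([CH2-:5])=[CH:4]/[C:10](C)=[O:2]`, where C4 bears an acetyl group in place of one hydrogen. The reaction as drawn for the hydrogen member is `C[N+:6](=[CH2:4])[CH2-:5].C[C:8]#[C:7]CC#N>>C[N:6]1[CH2:4][C:8](C)=[C:7](CC#N)[CH2:5]1`. Two bonds form, C4-C8 and C5-C7, so a ring of five atoms closes: C4, N6, C5, C7 and C8. The one change sits directly on C4, an atom that gains a bond.

What should that group do to the step? The forecaster reasoned that the alkyne would be essentially unactivated and that the ylide would have to supply the electrons. It expected the hydrogen member to keep a high-lying filled orbital and to bend with little cost. The forecaster argued that an acetyl group would spread negative charge onto its oxygen and lower the filled orbital. It reasoned that C4 would also have to give up that conjugation while forming its bond to C8. The forecaster concluded that the hydrogen member would have the lower barrier and guessed a size for the gap.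

Energies are given in electronic energy at ωB97M-V/def2-TZVP//B3LYP-D3(BJ)/def2-SVP in the gas phase and a barrier is counted from the separated molecules, unless something else is named. The blind forecast that the hydrogen member would have the lower barrier holds: the barrier in electronic energy above the separated molecules at ωB97M-V/def2-TZVP//B3LYP-D3(BJ)/def2-SVP in the gas phase for the acetyl member, 5.8 kcal/mol, is higher than that for the hydrogen member, -1.1 kcal/mol. On the size of the gap, the blind forecast of 3.0 kcal/mol for the gap by which the hydrogen member would lie below the other, both barriers taken in electronic energy above the separated molecules at ωB97M-V/def2-TZVP//B3LYP-D3(BJ)/def2-SVP in the gas phase, came out 3.9 kcal/mol too small. In the calculation, the barrier in electronic energy above the separated molecules at ωB97M-V/def2-TZVP//B3LYP-D3(BJ)/def2-SVP in the gas phase of the acetyl member lies 6.9 kcal/mol above that of the hydrogen member.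

Now the transition states, one bond at a time. I begin at C4, the atom that carries the change. The bond to ask about is C4-C8. The bond orders are of Wiberg's kind, in the IAO basis, at B3LYP-D3(BJ)/def2-SVP. The two members are about the same in the C4-C8 distance and the share of its change in bond order that C4-C8 has made, all at the transition state.

The next bond to ask about is C5-C7, at the other end of the ylide. I take its length, then its bond order. C5-C7 at the transition state of the acetyl member, 2.25 Å, is shorter than that bond at the transition state of the hydrogen member, 2.51 Å. The share of its change in bond order that C5-C7 has made at the transition state of the acetyl member, 29%, is larger than that at the transition state of the hydrogen member, 18%.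

Now I set the two forming bonds against each other, one member at a time. C4-C8 at the transition state of the hydrogen member, 2.53 Å, and C5-C7, 2.51 Å, are about the same, and at the transition state of the hydrogen member, C5-C7 and C4-C8 are about equally far along. C4-C8 at the transition state of the acetyl member, 2.55 Å, is longer than C5-C7, 2.25 Å. The transition state is early in both members.

Where does the step end? Both members end in the closed ring, and for the hydrogen member that ring is `CC1=C(CC#N)CN(C)C1`. The reaction energy in electronic energy between the separate, relaxed molecules of the two sides at ωB97M-V/def2-TZVP//B3LYP-D3(BJ)/def2-SVP in the gas phase for the acetyl member, -72.6 kcal/mol, is higher than that for the hydrogen member, -88.4 kcal/mol.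

Does the C5-C7 distance at the transition state go along with the barrier here?

In this pair the lower barrier in electronic energy above the separated molecules at ωB97M-V/def2-TZVP//B3LYP-D3(BJ)/def2-SVP in the gas phase goes with the longer C5-C7 distance at the transition state.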